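The forecaster had before it the two reactants, `C[CH:1]=[O:5]` and `O=[N:7][CH3:4]`, the product `C[CH:1]([O:5][N:7]=O)[CH3:4]`, the list of bonds that change, and the level and medium of the calculation. It had no geometry of the saddle point, no bond order and no energy.

What the drawn structures show is this. In the reactants the methyl carbon C4 is bonded to the nitroso nitrogen N7, and C1 is joined to O5 by a double bond. In the product C4 is bonded to C1, and O5 is bonded to N7. So C1-C4 forms, O5-N7 forms and C4-N7 breaks, while C1-O5 drops to a single bond. The four reacting atoms C1, C4, N7 and O5 make up a ring of four atoms at the transition state.

The forecaster reasoned that a methyl group bridging two centres in a four-membered ring would be poorly placed for such a transfer. It argued that the one bonding orbital of the methyl carbon would have to reach both partners at a tight angle, and that the group would have no lone pair and no pi system to help. The forecaster judged that the carbonyl carbon would be a reluctant acceptor of an alkyl group. It thought that the uninvolved lone pair on the nitroso oxygen could give the ring no support. From these points the forecaster expected a barrier of the kind it associated with alkyl shifts in small cyclic arrangements.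

On geometry, the forecaster expected the breaking carbon-nitrogen bond to be stretched beyond a single bond yet still intact, since it thought the methyl group would have to keep contact with both centres. The forming oxygen-nitrogen bond should, in the forecaster's view, be closer than that but still longer than in the product. The forecaster judged that bond making and bond breaking would be balanced, and it guessed a central transition state.

Now the saddle point itself. The calculation gives lengths of 2.15 Å for C1-C4 and 1.93 Å for O5-N7 and 2.18 Å for C4-N7 at the transition state. For what follows, by bond order is meant the Wiberg bond order in the IAO basis, by charge the IAO charge, at B3LYP-D3(BJ)/def2-SVP on the data set's geometries. The calculation gives a bond order of 0.39 for C4-N7 at the transition state and a bond order of 1.37 for C1-O5. For the two forming bonds, the bond order of C1-C4 at the transition state, 0.41, and that of O5-N7, 0.38, are about the same. On how far each changing bond has come: C1-C4 stands at 40% of its change in bond order at the transition state, O5-N7 stands at 32% of its change in bond order, and C4-N7 stands at 63% of its change in bond order. By this measure bond breaking is further along than bond making, where the forecaster had expected the two to be balanced. Over the set, the three forming and breaking bonds have made 45% of their change in bond order on average. The charges at the four ring atoms come out as a charge of -0.47 e on C4, a charge of 0.26 e on N7 and a charge of -0.43 e on O5, with a charge of 0.20 e on C1.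

For the energies, barriers are counted from the separate reactants, each as the data set optimised it on its own; unless something else is named they are given in electronic energy, in the gas phase, at B3LYP-D3/TZVP. The energies are the RGD1 data set's own, at B3LYP-D3/TZVP; the set assigned the saddle point to this reaction with a trained classifier and reports no path followed from it at a DFT level; bond orders and charges are ours, at B3LYP-D3(BJ)/def2-SVP on the data set's geometries. The calculation gives a barrier of 47.3 kcal/mol in electronic energy at B3LYP-D3/TZVP in the gas phase (above the separate reactants, each as the data set optimised it on its own). Between the two sides it gives a reaction energy of -10.6 kcal/mol in electronic energy at B3LYP-D3/TZVP in the gas phase (between the molecules of the two sides, each as the data set optimised it on its own). For the back reaction it gives a reverse barrier of 57.9 kcal/mol in electronic energy at B3LYP-D3/TZVP in the gas phase (above the product as the data set optimised it on its own).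

The guesses can then be taken one at a time. On the height of the barrier: the blind forecast of 52.0 kcal/mol for the barrier in electronic energy at B3LYP-D3/TZVP in the gas phase (above the separate reactants, each as the data set optimised it on its own) came out 4.7 kcal/mol too high. On the forming oxygen-nitrogen bond: the blind forecast of 1.85 Å for O5-N7 at the transition state came out 0.08 Å too short, which counts as a hit. On the breaking carbon-nitrogen bond: the forecast of 2.05 Å for C4-N7 came out 0.13 Å too short, which counts as a hit. On the position of the saddle point: the blind forecast that the transition state would be central holds: the saddle point is central. A second calculation, at the more reliable ωB97M-V/def2-TZVP//B3LYP-D3(BJ)/def2-SVP and with each molecule at its lowest located minimum, gives this step a forward barrier of 54.7 kcal/mol.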